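Which bonds have to be broken and which made in `CC(C)(C)[C@@H:6]1[O:2][C:7](=O)[C:8]1(C)C>>CC(C)(C)[CH:6]=[C:8](C)C.O=[C:7]=[O:2]`?

As drawn, from left to right, this step is a loss of carbon dioxide from a beta-lactone ([2+2] cycloreversion to an alkene).

Let us read the bonds off the drawing, one at a time. Two bonds break: C8-C7 and C6-O2. Two further bonds stay in place and change their order: C8-C6 rises to a double bond, and O2-C7 rises to a double bond. Nothing on the right joins two atoms that were unconnected on the left, so the whole change lies within the bonds of one ring.

Now look at that ring in the reactant, `CC(C)(C)[C@@H:6]1[O:2][C:7](=O)[C:8]1(C)C`. It has four members: C6, O2, C7 and C8, in that order around the ring, with C8 joined back to C6. Every labelled atom is a ring atom, and all four ring bonds are on our list. C7 is the carbonyl carbon: it bears a doubly bonded oxygen outside the ring, and its two ring neighbours are O2 and C8. O2 is the ring oxygen, and it links C7 to C6. C6 bears one hydrogen and a tert-butyl group, and it is a stereocentre as drawn. C8 bears two methyl groups and no hydrogen, so it has four carbon neighbours. The hydrogen on C6, the tert-butyl group and the two methyl groups appear unchanged on the right, each on the carbon that bore it in the reactant.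

One molecule on the left gives two on the right, and neither has a ring. The alkene `C[C:8](C)=[CH:6]C(C)(C)C` has its new double bond at C8-C6, and C6 is no longer a stereocentre. The other product, `O=[C:7]=[O:2]`, is carbon dioxide, in which C7 now bears two doubly bonded oxygens, one of them O2.

Both barriers count from the reactant at its lowest located minimum, at B3LYP-D3(BJ)/def2-SVP, with geometries and harmonic frequencies of that level, as an ideal gas at 298.15 K and 1 atm; in this class one molecule passes through the saddle point. The Gibbs free energy of activation is the electronic barrier plus the changes in zero-point energy and thermal enthalpy, plus the entropy term, which is minus the temperature times the change in entropy. A correction of -2.6 kcal/mol leads from 36.1 kcal/mol in electronic energy to 33.5 kcal/mol in free energy. The entropy term alone comes to -0.4 kcal/mol: a single molecule keeps its translation and nearly all its rotation on the way to the saddle point. Four in five of 170 counted reactions of the class show a correction from -3.4 kcal/mol to -2.3 kcal/mol, median -2.9 kcal/mol; here it lies inside that range. A margin of 0.6 kcal/mol around the electronic barrier less 2.9 kcal/mol took in at least four in five of these reactions: keep it for a further reaction. Here: 36.1 kcal/mol less 2.9 kcal/mol leaves 33.2 kcal/mol, against 33.5 kcal/mol computed: 0.3 kcal/mol apart, inside the margin.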